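A: On the step as drawn, `N(CC)(CC)c1n2nc(-c3ccccc3)c(Br)c2[n:3][cH:2]n1.C[CH2:8][Br:7]>>C(N(c1n2nc(-c3ccccc3)c(Br)c2[n+:3]([CH2:8]C)[cH:2]n1)CC)C.[Br-:7]`, N3 is a ring nitrogen bearing no substituent, flanked by C2, which carries one hydrogen, and by a ring-fusion carbon. That fusion carbon is bonded to the carbon bearing the ring bromine, and the phenyl group stands on the next carbon of that ring. The diethylamino group sits on the carbon beyond the nitrogen next to C2. In the bromoethane, C8 is a methylene carrying a methyl group and Br7.

B: And what has to change between the two sides?

A: N3-C8 forms and C8-Br7 breaks. In the product N3 carries an ethyl group and a formal positive charge, and Br7 is a bromide ion.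

A: The step is an SN2 attack on an alkyl halide by the ring nitrogen of a pyridine-type heteroarene.

B: C8 belongs to both bonds. How long are they at the transition state, and what is C8-Br7 in the reactant?

A: The optimised structures have a C8-Br7 length of 1.96 Å at the start of the path, then 1.91 Å for N3-C8 and 2.60 Å for C8-Br7 at the saddle point. For the new bond, the calculation also gives N3-C8 of length 1.47 Å at the product end.

B: What do those two distances carry as bonding?

A: Here bond orders (Wiberg) and charges come from GFN2-xTB. The two bonds show N3-C8 with a bond order of 0.39 at the transition state and C8-Br7 with a bond order of 0.47.

B: N3 is bonded to C2 in the ring as well, and the ring is neutral on one side of the drawing and cationic on the other. What does C2-N3 look like at the transition state?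

A: The computation returns C2-N3 with a bond order of 1.45.

B: Which partner gives electrons?

A: The substrate has given up charge at the saddle point, and the bromoethane has taken up charge at the transition state.

B: How high is the barrier?

A: For the energies, gas-phase electronic energy is meant, counted from the partners' complex, if nothing else is said. Behind the geometries and energies stands OrbMol v2 (a neural network potential). The step comes out with a 35.6 kcal/mol barrier. One initial conformer underlies the barrier. The potential was trained to match ωB97M-V in def2-TZVPD.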